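Two drawings open the account: `N[O:2][CH3:1].C[C:10](C)=[CH2:3]>>C[C:10](C)([CH2:3][O:2]N)[CH3:1]` is the first reaction and `N[CH2:5]N.N[CH:11]=[O:8]>>N[C@@H:11]([OH:8])[CH:5](N)N` the second reaction. Each is read on its own, atom by atom, and then beside the other.

Methoxyamine, `N[O:2][CH3:1]`, and isobutene, `C[C:10](C)=[CH2:3]`, go into the first reaction. In methoxyamine the oxygen O2 stands between the methyl carbon C1 and an amino group. Isobutene has a double bond from its methylene end C3 to C10, and C10 also carries two methyl groups.

Two bonds form here, C1-C10 and O2-C3. One bond breaks, C1-O2. C10-C3 drops to a single bond. The methyl group on oxygen thereby ends on C10, and O2 ends on C3. The bond from O2 to nitrogen stays as it is. The hydrogens sit on the methyl groups, the methylene end and the amino group, and each stays on the atom that carried it.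

The product, `C[C:10](C)([CH2:3][O:2]N)[CH3:1]`, has C10 as a carbon with four carbon neighbours: three methyl groups and C3. C3 is a methylene group that links C10 to O2, and the amino group sits on O2 as it did at the start. At the saddle point the reacting atoms C1, O2, C3 and C10 form a ring of four atoms.

The level is ωB97M-V/def2-TZVP on geometries from B3LYP-D3(BJ)/def2-SVP in the gas phase throughout; each barrier is counted from the separated molecules. Zero-point and thermal terms come from a frequency calculation at B3LYP-D3(BJ)/def2-SVP, at 298.15 K. From electronic energy to free energy, the first reaction's barrier in kcal/mol reads 78.8 (electronic energy), 77.7 (zero-point energy added), 77.4 (enthalpy), 88.8 (free energy, harmonic, 1 atm), 87.4 (free energy, low modes after Grimme, 1 M).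

Methanediamine, `N[CH2:5]N`, and formamide, `N[CH:11]=[O:8]`, go into the second reaction. In methanediamine the carbon C5 bears two amino groups and two hydrogens, one of them H5. In formamide the carbon C11 carries an amino group and a hydrogen and is doubly bonded to O8.

Two bonds form here, C5-C11 and H5-O8. One bond breaks, C5-H5. C11-O8 drops to a single bond. H5 thereby passes from carbon to oxygen, and the two carbons become neighbours. The hydrogens sit on C5, on C11 and on the amino groups.

The product, `N[C@@H:11]([OH:8])[CH:5](N)N`, has C11 as a carbon that bears a hydroxyl group, an amino group, a hydrogen and C5, and the drawing fixes its configuration. C5 keeps both of its amino groups and its other hydrogen. At the saddle point the reacting atoms C5, H5, O8 and C11 form a ring of four atoms.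

The barrier of the second reaction, kind by kind, in kcal/mol: 79.2 (electronic energy), 77.1 (with zero-point energy), 76.6 (enthalpy), 88.0 (free energy, harmonic, 1 atm), 86.6 (free energy, low modes after Grimme, 1 M). At 298.15 K a move of the standard state from 1 atm to 1 M takes 1.9 kcal/mol (RT ln 24.46) off both free-energy barriers: two molecules become one saddle point in each reaction. What is left of the last step once the standard state is set aside, +0.5 in the first reaction and +0.5 kcal/mol in the second, is the low modes' treatment after Grimme.

The two drawings share a shape. In each a single bond adds across a double bond, and a new carbon-carbon bond appears in the product. Each product holds every atom that went in.

They part in what adds and in what it adds to. The bond that adds is a carbon-oxygen bond in the first reaction and a carbon-hydrogen bond in the second reaction. The double bond that takes it up joins carbon to carbon in the first reaction and carbon to oxygen in the second reaction. The first drawing carries methyl groups and one amino group; the second carries three amino groups and a carbonyl oxygen. The products differ as well: the first ends with a chain of carbon, oxygen and nitrogen, the second with a hydroxyl group on a carbon next to a carbon bearing two amino groups.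

Side by side, one or more of the bonds that form or break in the second reaction end at a hydrogen atom, in the first reaction none does; both start from two molecules and end as one; the two are paired because their electronic barriers lie within 5.0 kcal/mol, their heavy atoms within three, they share no molecule and are not of one class. The two barriers lie within 1.0 kcal/mol of each other at both ends of the series, in electronic energy and in free energy (low modes after Grimme, 1 M). Step by step, the first reaction's barrier less the second's changes by +1.0 with zero-point energy, by +0.2 on the way to enthalpy, by 0.0 on the way to free energy and by 0.0 kcal/mol in the last step: together +1.2 kcal/mol, from -0.4 kcal/mol in electronic energy to +0.8 kcal/mol in free energy (low modes after Grimme, 1 M); a plus raises the first reaction's barrier against the second's. Of the four steps zero-point energy moves the gap most; among pairs of this kind (a hydrogen at the changing bonds in one reaction alone; both from two molecules to one) chosen as this one is, computed alike, in which one step leads at all, it is that step in 57 of every 100. Adding zero-point energy moves the second reaction's barrier by -2.1 and the first reaction's by -1.1 kcal/mol: the second reaction's step is the lower.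

In the second reaction as drawn, C5-H5 joins H5 to the carbon of methanediamine that bears both amino groups. Counted off the drawings, the first reaction has thirteen bonds to hydrogen at its start and the second nine. Above 2,500 cm-1 the first reaction has thirteen modes in the two separate molecules and thirteen at the saddle point, the second nine and eight; in both the first count equals the number of bonds to hydrogen atoms; C5-H5, the one bond to hydrogen that breaks in the second reaction, stands beside one such mode that is missing at its saddle point; the first reaction has no bond to hydrogen that breaks and keeps every such mode.

Of the two zero-point steps the modes above 2,500 cm-1 give +0.2 in the first reaction and -4.3 kcal/mol in the second, the lower in the second reaction; all other modes together give -1.3 in the first and +2.2 kcal/mol in the second. As in 67 of 100 pairs of this kind, the reaction with a hydrogen among the atoms whose bonds form or break has the lower zero-point step; this share is counted over all pairs of the kind, and asks only which zero-point step is the lower. Stretches of bonds to hydrogen make up the modes above 2,500 cm-1; the second reaction's saddle point has one such stretch fewer than the two separate molecules, that of the bond to hydrogen that breaks, and that stretch's zero-point energy comes off the barrier; all other modes together close again 3.5 kcal/mol of the gap of 4.5 kcal/mol that the modes above 2,500 cm-1 put between the two zero-point steps.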